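`c1ccc(C[C:8](CSc2cnnn2-c2ccccc2)=[O:3])cc1.[FeH2:1]<-1<-2(<-[C-]#[O+])<-[P](CC[NH:6]1CC[P:2]2(C)C)(C)C`

A: The organic partner is a ketone: C8 bears O3, a benzyl group and a thioether arm ending in a phenyl triazole. Where is it bound?

B: Here is the step: `c1ccc(C[C:8](CSc2cnnn2-c2ccccc2)=[O:3])cc1.[FeH2:1]<-1<-2(<-[C-]#[O+])<-[P](CC[NH:6]1CC[P:2]2(C)C)(C)C>>[FeH+:1]<-1<-2(<-[C-]#[O+])<-[P](C)(CC[NH:6]1CC[P:2]2(C)C)C.c1ccc(C[C@H:8](CSc2cnnn2-c2ccccc2)[O-:3])cc1`. At the start the two drawn molecules form one complex. Behind both energies and geometries stands the neural network potential OrbMol v2.

A: What happens between the partners?

B: What happens here is the shift of a hydride from a pincer complex of iron to a carbonyl group, as far as the ion pair.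

A: What sits on Fe1?

B: The ligands of Fe1 at the start include carbon monoxide and an amine pincer with two dimethylphosphino arms. H1a and H1b are also bonded to Fe1, and H6 sits on N6, the central atom of the pincer. Ethylene bridges link N6 to P2 and to the other phosphorus. In the drawing an arrow marks a bond for which the ligand gives both electrons. The complex was computed as a singlet at all three points.

A: And which atoms move?

B: As the drawing has it, C8-H1b forms, and Fe1-H1b breaks. The drawn end carries an alkoxide at O3 and a cationic iron at Fe1.

A: What does the drawing leave open? What are the lengths in the first minimum? How far is H1b from C8 and from Fe1 on its way, and what does O3 find near it?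

B: No bond lengths are given for the start and the end, as too few were checked. C8-H1b is 1.67 Å at the saddle point, and Fe1-H1b is 1.65 Å at the saddle. O3···H6 stands at 2.12 Å in the transition structure, and N6-H6 is 1.02 Å in the transition state. At the transition state O3-C8 reads 1.24 Å.

A: And the rest of the iron core?

B: Fe1-H1a is 1.55 Å at the saddle point, and Fe1-P2 is 2.19 Å at the transition state. At the saddle point Fe1-N6 comes to 2.07 Å.

A: What holds the partners in the second minimum?

B: The step ends at an ion pair, in which O3 is held by H6 on N6. At the end H1b still bridges to Fe1, a contact that is not drawn.

A: And the energies?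

B: OrbMol v2 approximates ωB97M-V/def2-TZVPD; a small network trained at that level on like steps corrected its electronic energies. The electronic energies include no zero-point energy, while a hydrogen moves in this step. Energies are gas-phase electronic energy, measured from the first minimum. The hydride shift has a barrier of 4.1 kcal/mol. The start is one located arrangement of the partners, in one conformer, which need not be the lowest. The step ends 1.1 kcal/mol below its start.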